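Start with what is drawn: `N#CC[N:3]=[N+:8]=[N-:9].CC(=O)OC[C:4]#[C:1]C>>CC(=O)OC[c:4]1[n:9][n:8][n:3](CC#N)[c:1]1C`. What sits on the reacting atoms? N3 carries a methylene, and that methylene bears the cyano group. C1 carries a methyl group, while C4 carries a methylene joined to the oxygen of the ester group. Which bonds must form? Two new bonds form, N3-C1 and N9-C4. The product holds a five-membered ring of three nitrogens and two carbons. As drawn, from left to right, this step is a 1,3-dipolar cycloaddition of an azide to an alkyne.

What would you expect from these structures alone? The forecaster reasoned that a methylene insulated each of the two groups from the reacting atoms. The forecaster judged that neither alkyne substituent polarized the triple bond strongly. It expected a poor frontier-orbital match on both sides. The forecaster argued that both alkyne carbons must bend their substituents back as the ring forms. That should put the barrier above that of terminal alkynes. And the energy of the whole step? The forecaster pictured two pi bonds turning into two sigma bonds within a new ring. It expected a strongly exothermic step. It reasoned that the neighbouring methyl and acetoxymethyl groups would cost some of that energy.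

One convention for all that comes: unless the sentence names something else, read every energy as electronic energy at ωB97M-V/def2-TZVP on geometries from B3LYP-D3(BJ)/def2-SVP in the gas phase and every barrier as measured from the separated molecules. How high is the saddle point? The calculation gives an 18.1 kcal/mol barrier in electronic energy above the separated molecules at ωB97M-V/def2-TZVP//B3LYP-D3(BJ)/def2-SVP in the gas phase. The blind forecast of 26.0 kcal/mol for the barrier in electronic energy above the separated molecules at ωB97M-V/def2-TZVP//B3LYP-D3(BJ)/def2-SVP in the gas phase lies 7.9 kcal/mol over the calculated value.

Now walk through the kinds of energy with me. With zero-point energy you arrive at an 18.8 kcal/mol barrier in electronic energy with zero-point energy above the separated molecules at ωB97M-V/def2-TZVP//B3LYP-D3(BJ)/def2-SVP in the gas phase. Enthalpy brings you to an 18.4 kcal/mol barrier in enthalpy above the separated molecules at ωB97M-V/def2-TZVP//B3LYP-D3(BJ)/def2-SVP in the gas phase. The quantity that enters the rate of a step takes the temperature times the entropy of activation away from the heat of activation. What do you get for this step? You now have a 31.3 kcal/mol barrier in free energy (harmonic, 1 atm) above the separated molecules at ωB97M-V/def2-TZVP//B3LYP-D3(BJ)/def2-SVP in the gas phase. Treat the low modes after Grimme and you meet a 32.3 kcal/mol barrier in free energy (low modes after Grimme, 1 atm) above the separated molecules at ωB97M-V/def2-TZVP//B3LYP-D3(BJ)/def2-SVP in the gas phase. Return to the harmonic treatment, change the standard state, and you find a 29.4 kcal/mol barrier in free energy (harmonic, 1 M) above the separated molecules at ωB97M-V/def2-TZVP//B3LYP-D3(BJ)/def2-SVP in the gas phase. Apply that standard state to the Grimme treatment and you have a 30.4 kcal/mol barrier in free energy (low modes after Grimme, 1 M) above the separated molecules at ωB97M-V/def2-TZVP//B3LYP-D3(BJ)/def2-SVP in the gas phase.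

Where does the step lead? The calculation reaches a reaction energy that comes to -68.7 kcal/mol in electronic energy between the minima at the two ends of the path at ωB97M-V/def2-TZVP//B3LYP-D3(BJ)/def2-SVP in the gas phase. The geometry method shows a reaction energy that comes to -68.0 kcal/mol in electronic energy between the minima at the two ends of the path at B3LYP-D3(BJ)/def2-SVP in the gas phase. You also meet a reaction energy that comes to -77.2 kcal/mol in electronic energy between the separate, relaxed molecules of the two sides at ωB97M-V/def2-TZVP//B3LYP-D3(BJ)/def2-SVP in the gas phase. The blind forecast of -60.0 kcal/mol for the reaction energy in electronic energy between the separate, relaxed molecules of the two sides at ωB97M-V/def2-TZVP//B3LYP-D3(BJ)/def2-SVP in the gas phase lies 17.2 kcal/mol over the calculated value.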